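Bonds to track in `CC(=O)[C:1]1=[CH:6][C@H:8](C)[S:3](=O)(=O)[CH2:9]1>>CC(=O)[C:1](/[CH:6]=[CH:8]/C)=[CH2:9].O=[S:3]=O`: C8-S3 and C9-S3 break, C8-C6 and C1-C9 each rise to a double bond, and C6-C1 drops to a single bond. The step drawn here, read from left to right, is a cheletropic loss of sulfur dioxide from a 3-sulfolene to a diene.

The left side is one molecule, `CC(=O)[C:1]1=[CH:6][C@H:8](C)[S:3](=O)(=O)[CH2:9]1`, a five-membered cyclic sulfone. Its ring runs S3, C9, C1, C6, C8 and closes back on S3. S3 carries two oxygens, each drawn double-bonded. The right side is two molecules. One is sulfur dioxide, `O=[S:3]=O`, made of S3 and those two oxygens. The other is the diene `[CH2:9]=[C:1](/[CH:6]=[CH:8]/C)C(C)=O`, with C1 and C6 as its inner carbons and C9 and C8 as its ends.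

The two carbons that part from S3 are substituted differently. C9 is a methylene carbon, and in the diene it is a terminal methylene end. C8 bears a methyl group and one hydrogen and is a stereocentre in the ring; in the diene it is an alkene carbon, with the methyl group drawn trans to C1 across C8-C6. C6 bears one hydrogen. C1 bears the acetyl group, which in the diene stands on an inner carbon, next to the terminal methylene end.

Reaction energies are differences between the separate, relaxed molecules of the two sides; the energies are electronic, in the gas phase; only the level of the energy changes: the geometries are those of B3LYP-D3(BJ)/def2-SVP. The reaction energy of this step is 10.8 kcal/mol at B3LYP-D3(BJ)/def2-SVP, 15.6 kcal/mol at B3LYP-D3(BJ)/def2-TZVP; that is a shift of +4.8 kcal/mol. In this class, with 493 steps counted, the median shift is +4.1 kcal/mol, with eight of ten between +2.3 kcal/mol and +5.6 kcal/mol; among those counted, this step lies inside that span. Given a further step of the class, its reaction energy at B3LYP-D3(BJ)/def2-SVP plus 4.1 kcal/mol stands for the one at B3LYP-D3(BJ)/def2-TZVP, usually to within 1.8 kcal/mol, as far as that span reaches from the median; what the margin covers is the shift's spread among the counted steps, not the error of either level. Worked on this step, 10.8 kcal/mol plus 4.1 kcal/mol makes 14.9 kcal/mol, against 15.6 kcal/mol at B3LYP-D3(BJ)/def2-TZVP; the difference, 0.7 kcal/mol, is inside the margin.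

How often such an estimate holds was counted on some computed cases of the class; for further cases it may hold less often.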